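How much does it cost this ring to give up carbon monoxide, and what does the saddle point look like?

Begin with what a forecaster could see before any calculation: the structures, and which bonds change. It could see no computed number. The drawing it had was this: `CC(=O)N(C)c1cccc([C:3]2=[CH:6][C:10](=[O:4])[C:7](=[O:2])[O:1]2)c1>>CC(=O)N(C)c1cccc([C:3]([CH:6]=[C:10]=[O:4])=[O:1])c1.[C-:7]#[O+:2]`.

As drawn, from left to right, this step is a loss of carbon monoxide from a furan-2,3-dione to an alpha-oxoketene.

Read the drawing slowly. The five-membered ring runs from O1 to C3, C6, C10 and C7, and then back to O1. C3 and C6 share the ring double bond, and C3 also carries a benzene ring with an amide substituent in the meta position. C10 carries O4 as a ketone, while C7 carries O2 as an ester-type carbonyl. Two bonds break: O1-C7 and C7-C10. That frees C7 with O2 as carbon monoxide. In the other product, O1 is a carbonyl oxygen on C3, C3-C6 has dropped to a single bond, and C6, C10 and O4 make up the ketene unit.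

The forecaster reasoned that both bonds to C7 would have to lengthen before the new ketene and carbonyl systems developed, and that this would be the source of the barrier. The forecaster judged that C7-C10 would be the weakest bond in the ring because two carbonyl groups flanked it. The forecaster expected O1-C7 to keep its ester character and to stretch less. The forecaster concluded that the transition state would sit centrally on the path, with both bonds incompletely broken and the ketene partly formed. It guessed a figure for the barrier and a length for each of the two bonds.

Now we can turn to the calculation. What follows is electronic energy at ωB97M-V/def2-TZVP on geometries from B3LYP-D3(BJ)/def2-SVP in the gas phase wherever nothing else is named, with each barrier counted from the reactant at its lowest located minimum. Between the two sides of the drawing lies a 14.2 kcal/mol reaction energy in electronic energy between the separate, relaxed molecules of the two sides at ωB97M-V/def2-TZVP//B3LYP-D3(BJ)/def2-SVP in the gas phase. The climb to the saddle point comes out as a 28.2 kcal/mol barrier in electronic energy above the reactant at its lowest located minimum at ωB97M-V/def2-TZVP//B3LYP-D3(BJ)/def2-SVP in the gas phase. The blind forecast of 31.0 kcal/mol for the barrier in electronic energy above the reactant at its lowest located minimum at ωB97M-V/def2-TZVP//B3LYP-D3(BJ)/def2-SVP in the gas phase was 2.8 kcal/mol too high.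

Next come the two breaking bonds, taken one at a time. For the bond to the ring oxygen, the optimised structures run from an O1-C7 distance of 1.39 Å at the reactant end of the path to an O1-C7 distance of 2.07 Å at the transition state. The forecast of 1.72 Å for O1-C7 was 0.35 Å too short. The bond between the two carbonyl carbons goes from a C7-C10 distance of 1.56 Å at the reactant end of the path to a C7-C10 distance of 2.08 Å at the transition state. The forecast of 2.05 Å for C7-C10 was 0.03 Å too short, which counts as a hit.

Lengths alone give only part of the look of the saddle point, so let us add two further measures; by bond order is meant the Wiberg bond order in the IAO basis, by charge the IAO charge, at B3LYP-D3(BJ)/def2-SVP. Start with the charges on the atoms of the breaking bonds, each beside its value in the reactant. The ring oxygen goes from O1 with a charge of -0.32 e at the reactant end of the path to O1 with a charge of -0.42 e at the transition state. The departing carbon goes from C7 with a charge of 0.47 e at the reactant end of the path to C7 with a charge of 0.27 e at the transition state. Its neighbour in the ring goes from C10 with a charge of 0.29 e at the reactant end of the path to C10 with a charge of 0.43 e at the transition state.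

Now the bonds that stay. In the departing unit the saddle point has C7-O2 with a bond order of 2.39. On the remaining fragment the structure shows O1-C3 with a bond order of 1.54, C10-C6 with a bond order of 1.45 and C10-O4 with a bond order of 1.95. Beside them stands C6-C3 with a bond order of 1.20.

That leaves the two bonds that break. The bond order of C7-C10 at the transition state, 0.36, is larger than that of O1-C7, 0.25. O1-C7 has covered 75% of the way to its product bond order at the transition state, and C7-C10 has covered 59% of the way to its product bond order. At the transition state, O1-C7 is further along than C7-C10. Following the whole path, along the path O1-C7 changes before C7-C10. The two breaking bonds reach a synchronicity of 0.88 at the transition state. The path has a single stage. The two breaking bonds have made 67% of their change in bond order on average at the transition state. The blind forecast that the transition state would be central does not hold: the saddle point is late.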